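`CC[C:6]1=[CH:8][CH:1]=[CH:3]C1.O=C[CH:5]=[CH2:9]`

On seeing the structures, the forecaster thought of a cycloaddition in which the ring diene and the aldehyde-bearing alkene would join at both ends in a single event. The forecaster reasoned that the aldehyde group would pull electron density out of the alkene, and that the alkyl-bearing diene would supply it. It reasoned that the ethyl-bearing terminus C6 would carry the greater orbital weight (probably a mistake, as an alkyl group there usually puts the greater HOMO weight on the far terminus, C3) and would pair with the unsubstituted end C9 of the alkene. The contact between C6 and C9 was therefore expected to be the tighter of the two. The forecaster argued that C5, the carbon bearing the formyl group, would attract the diene less, so that its contact with C3 should stay longer. The forecaster assumed that the ethyl group on C6 would hold this imbalance in check. As to the energy, the forecaster judged that the ring diene would already have the shape needed for reaction, and that the main price would be the bringing together of two molecules. The forecaster concluded that the transition state would come early, with both contacts expected to remain far from single-bond length.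

What has to be fixed before any of this can be tested? The names, to begin with: partner A is `CC[C:6]1=[CH:8][CH:1]=[CH:3]C1`, which bears C1, C3, C6 and C8, and partner B is `[CH2:9]=[CH:5]C=O`, which bears C5 and C9. The whole change is `CC[C:6]1=[CH:8][CH:1]=[CH:3]C1.O=C[CH:5]=[CH2:9]>>CC[C@@:6]12C[C@@H:3]([CH:1]=[CH:8]1)[C@@H:5](C=O)[CH2:9]2`. As drawn, C6-C9 forms and C3-C5 forms, C8-C1 rises to a double bond, and C6-C8, C1-C3 and C9-C5 each drop to a single bond. The reacting atoms make up a ring of six at the saddle point, in the endo arrangement, with the aldehyde carbonyl group s-cis to the reacting C9-C5 double bond.

How close have the two ends come at the saddle point? For the ethyl-bearing end, the optimised structure has C6-C9 measuring 2.05 Å at the transition state. On this distance, the forecast of 2.20 Å for C6-C9 is 0.15 Å longer than the calculated value and counts as a hit. The other end needs its own reading, and there the geometry shows C3-C5 measuring 2.47 Å. The forecast of 2.45 Å for C3-C5 is 0.02 Å shorter than the calculated value and counts as a hit.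

A distance alone does not say how much bonding exists, and a measure must be agreed upon: by bond order is meant the Wiberg bond order in the IAO basis, by charge the IAO charge, at B3LYP-D3(BJ)/def2-SVP. With that measure in hand, C6-C9 has covered 48% of the way to its product bond order at the transition state, while C3-C5 has covered 25% of the way to its product bond order. Over the pair, the two forming bonds have made 37% of their change in bond order on average. Where on the path does that place the saddle point? The blind forecast that the transition state would be early holds: the transition state is early.

How much charge passes between the molecules at that point? In the calculation, partner A has given up 0.18 e of charge at the transition state.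

What remains is the height of the climb, and a convention comes before any value: energies are given in free energy (harmonic, 1 M) at ωB97M-V/def2-TZVP//B3LYP-D3(BJ)/def2-SVP in the gas phase, unless something else is named, and a barrier is counted from the separated molecules. What does the climb consist of? In the computed decomposition, the 17.0 kcal/mol of electronic energy to distort partner A, the 10.4 kcal/mol of electronic energy to distort partner B and the electronic interaction energy of -20.7 kcal/mol between them add up to the barrier of 6.7 kcal/mol in electronic energy above the separated molecules at B3LYP-D3(BJ)/def2-SVP in the gas phase. How high is it in free energy? The calculation finds a barrier of 25.8 kcal/mol in free energy (harmonic, 1 M) above the separated molecules at ωB97M-V/def2-TZVP//B3LYP-D3(BJ)/def2-SVP in the gas phase. Set against that value, the blind forecast of 22.0 kcal/mol for the barrier in free energy (harmonic, 1 M) above the separated molecules at ωB97M-V/def2-TZVP//B3LYP-D3(BJ)/def2-SVP in the gas phase lies 3.8 kcal/mol under the calculated value.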